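Three bonds have to change in `CC(C)(c1ccoc1)[C:6]#[CH:3].C1CO[BH:2]O1>>CC(C)(c1ccoc1)/[CH:6]=[CH:3]/[B:2]1OCCO1`: C3-B2 and C6-H2 have to form, and B2-H2 has to break. As drawn, from left to right, this step is a hydroboration of an alkyne by a free monomeric borane, boron and hydrogen adding to one side over four centres.

Now read the two partners atom by atom. On the left stands `[CH:3]#[C:6]C(C)(C)c1ccoc1`. Its triple bond joins C3 and C6. C3 is the terminal carbon and carries one hydrogen. C6 is bonded to a carbon that holds two methyl groups and a furan ring. The other partner is `[BH:2]1OCCO1`, and you can count five atoms in its ring: one boron, two oxygens and two carbons. B2 is bonded to both ring oxygens and to H2.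

Turn to the right-hand side, `CC(C)(/[CH:6]=[CH:3]/[B:2]1OCCO1)c1ccoc1`. C3 carries B2 there, C6 carries the former H2, and C3 and C6 are joined by a double bond. Count the hydrogens on C3 and C6 across the reaction: C3 has one on both sides, C6 has none on the left and the former H2 on the right. Take a pencil and mark C3, C6, B2 and H2 on both sides of the reaction. Nothing else changes its bonds in the drawing.

You need two conventions for the walk along the path. The level is B3LYP-D3(BJ)/def2-SVP in the gas phase, the energies are given in electronic energy and a barrier is counted from the complex of the two partners, unless something else is named. By bond order is meant the Wiberg bond order in the IAO basis, by charge the IAO charge.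

Where does the transition state lie? The transition state is reached at 39% of the stretch of the path in which the bonds change. The three labels to watch at this point are C3-B2, C6-H2 and B2-H2. 39% into the stretch of the path in which the bonds change, the electronic energy at B3LYP-D3(BJ)/def2-SVP in the gas phase stands at 33.2 kcal/mol above the complex of the two partners; C3-B2 is 1.75 Å long (bond order 0.55), C6-H2 is 1.72 Å long (0.15), B2-H2 is 1.26 Å long (0.68).

How high is that climb? You get a barrier of 33.2 kcal/mol above the complex of the two partners, in electronic energy at B3LYP-D3(BJ)/def2-SVP in the gas phase. Beside it stands a barrier of 33.5 kcal/mol above the complex of the two partners, in electronic energy at ωB97M-V/def2-TZVP//B3LYP-D3(BJ)/def2-SVP in the gas phase.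

How far have the three bonds moved at the transition state? At the transition state the three forming and breaking bonds stand, on average, at 33% of their change in bond order; under 40% counts as early and over 60% as late, so it is early; the per cent of the stretch measures something else, the place on the way. The path runs in one stage.

Now stay with H2, bonded to B2 on the left of the reaction and to C6 on the right. Where do C3-B2, C6-H2 and B2-H2 stand at the next point on the path? 74% into the stretch of the path in which the bonds change, the electronic energy at B3LYP-D3(BJ)/def2-SVP in the gas phase stands at 0.8 kcal/mol above the complex of the two partners; C3-B2 is 1.53 Å long (bond order 0.92), C6-H2 is 1.12 Å long (0.80), B2-H2 is 1.72 Å long (0.11).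

At 74% of that stretch the path is not yet at its end: the energy there lies 48.6 kcal/mol above the minimum at the product end of the path. The step as a whole has a reaction energy that comes to -47.8 kcal/mol between the minima at the two ends of the path, in electronic energy at B3LYP-D3(BJ)/def2-SVP in the gas phase.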